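The reactant `C[C@@H:4]1[O:9][CH:8]=[C:2]1c1ccoc1` carries a methyl group and one hydrogen on C4, a furyl group on C2 and one hydrogen on C8. The furan ring is bonded to C2 through the ring carbon beta to its oxygen, and none of its own bonds is among those that change. C4 is the saturated ring carbon and the one stereocentre as drawn. O9 links C4 to C8, C8 and C2 share a double bond, and C2 is bonded to C4, which closes a ring of four atoms. The product, an isomer of the reactant, is `C/[CH:4]=[C:2](\c1ccoc1)[CH:8]=[O:9]`. The step drawn here, read from left to right, is a four-electron ring opening of a 2H-oxete. Four bonds change, all of them between atoms of the ring. The carbon-oxygen bond O9-C4 breaks, and the ring is open from there on. O9-C8 rises to a double bond. C2-C4 rises to a double bond. C8-C2 drops to a single bond. No bond forms between atoms that stand unbonded in the reactant. What is new in the product is a formyl group, made up of C8, its hydrogen and O9, and an open-chain carbon-carbon double bond. C2 now bears the furyl group and the formyl group, and C4 bears the methyl group and its hydrogen. C4 has ceased to be a stereocentre, and the new double bond has a defined geometry: as drawn, the methyl group stands on the same side of it as the furyl group, across from the formyl group. The geometries come from B3LYP-D3(BJ)/def2-SVP; the barriers, electronic energies in the gas phase, count from the reactant at its lowest located minimum. -2.7 kcal/mol: by so much this step's barrier moves from M06-2X/def2-TZVP, 29.8 kcal/mol, to ωB97M-V/def2-TZVP, 27.1 kcal/mol. The class's own record, 206 steps computed alike: a median move of -2.7 kcal/mol, eight of ten from -3.1 kcal/mol to -2.3 kcal/mol: this step lies inside that span. For a next step of this class computed alike: add the class's median to the barrier at M06-2X/def2-TZVP and allow for 0.4 kcal/mol: so near the sum came to the barrier at ωB97M-V/def2-TZVP in eight of ten or more of these steps. For this step the sum is 27.1 kcal/mol and the barrier at ωB97M-V/def2-TZVP 27.1 kcal/mol: 0.0 kcal/mol apart, within the allowance.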